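`O=[C:8]=[CH:4]Cl.FC(F)(F)c1cccc([CH:6]=[O:2])c1>>O=[C:8]1[C@H:4](Cl)[C@@H:6](c2cccc(C(F)(F)F)c2)[O:2]1`

`O=[C:8]=[CH:4]Cl.Clc1ccccc1[CH:6]=[O:2]>>O=[C:8]1[C@H:4](Cl)[C@@H:6](c2ccccc2Cl)[O:2]1`

Each of the two reactions drawn here, read from left to right, is a [2+2] cycloaddition of a ketene with a carbonyl compound to a beta-lactone.

Same in both: the ketene partner, chloroketene, with C8 as its central carbon, double-bonded to its own oxygen and to C4, and with C4 carrying one chlorine and one hydrogen. Same reacting unit on the other side too: an aryl aldehyde, with C6 as the aldehyde carbon and O2 as its oxygen, and with C6 carrying one hydrogen and the aryl ring. Two bonds form: C4-C6 joins the chlorine-bearing ketene carbon to the aldehyde carbon, and C8-O2 joins the central ketene carbon to the aldehyde oxygen. C4-C8 drops to a single bond. C6-O2 drops to a single bond.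

The one thing that differs is the aryl ring, which sits directly on C6, an atom that takes on a new bond. In the 3-(trifluoromethyl)phenyl member, the ring has a trifluoromethyl group on the ring carbon two bonds away from the carbon attached to C6. In the 2-chlorophenyl member, it has a chlorine on the ring carbon right next to that attachment carbon, and this is a second chlorine in the molecule, apart from the one on C4.

Each product is a beta-lactone. Its ring has four atoms, three carbons and one oxygen. C4 ends up with chlorine and hydrogen, C6 with the aryl ring and hydrogen, and C8 still has its carbonyl oxygen.

The numbers compared are electronic energies in the gas phase; two barriers that lie 1.0 kcal/mol or less apart count as too close to call; a barrier means, for both members, the height above the separated molecules; one set of geometries, from B3LYP-D3(BJ)/def2-SVP, serves both levels.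

The barriers at B3LYP/def2-SVP are 14.2 kcal/mol for the 3-(trifluoromethyl)phenyl member and 13.0 kcal/mol for the 2-chlorophenyl member; between the two lies a gap of 1.2 kcal/mol, the 2-chlorophenyl member being the lower.

At B3LYP-D3(BJ)/def2-SVP, the 3-(trifluoromethyl)phenyl member has a barrier of 9.8 kcal/mol and the 2-chlorophenyl member one of 8.5 kcal/mol, a gap of 1.3 kcal/mol with the 2-chlorophenyl member as the lower.

The barriers move by -4.4 kcal/mol for the 3-(trifluoromethyl)phenyl member and by -4.5 kcal/mol for the 2-chlorophenyl member between B3LYP/def2-SVP and B3LYP-D3(BJ)/def2-SVP: the gap (the 2-chlorophenyl member's barrier less the 3-(trifluoromethyl)phenyl member's) goes from -1.2 kcal/mol to -1.3 kcal/mol and so moves by 0.1 kcal/mol.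

For the 461 pairs counted in this class, which 357 reactions make up, the sizes of the moves have these medians: 5.6 kcal/mol for a barrier, 0.7 kcal/mol for a gap; for eight of ten gaps the move is 1.4 kcal/mol or less; 356 of the pairs have a gap that is called at B3LYP/def2-SVP: at B3LYP-D3(BJ)/def2-SVP the order is kept in 318 of these, turned round in 1 and too close to call in 37; this pair is one of those counted.

As for a further pair of this class, the gap at B3LYP-D3(BJ)/def2-SVP is estimated as the gap at B3LYP/def2-SVP, plus or minus 1.4 kcal/mol in eight cases of ten; against a gap's 0.7 kcal/mol, a barrier's own median move is 5.6 kcal/mol: twice as much or more; these numbers are on the change of level alone, not on how true either level is.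

For this pair the gap's move is 0.1 kcal/mol: within the 1.4 kcal/mol of eight in ten; the 2-chlorophenyl member has the lower barrier at B3LYP/def2-SVP and at B3LYP-D3(BJ)/def2-SVP alike: the order holds.

How often such an estimate holds was counted on some computed cases of the class; for further cases it may hold less often.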